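Begin with what the forecaster could see, and what it could not. It saw the two reactants, `C[C:8](O)=[O:2]` and `C=[CH:4][CH:7](C)[OH:5]`, and the two products, `C[CH:7]=[O:5]` and `C=[CH:4][C:8](C)(O)[OH:2]`. It was told which bonds change, and it knew the method. It saw no number of the calculation. You are in the same position for a moment, so read the drawings with me.

What must happen between the reactant picture and the product picture? C4-C8 forms and H5-O2 forms. C7-C4 breaks and O5-H5 breaks. C7-O5 rises to a double bond, and C8-O2 drops to a single bond. Which atoms take part? C4, C7, O5, H5, O2 and C8, and at the transition state they form a ring of six atoms. C4 is the inner carbon of the vinyl group. In the reactant it is bonded to C7, the carbon that bears the hydroxyl group; in the product it is bonded to C8, the former carboxyl carbon. H5 sits on O5 in the reactant and on O2 in the product.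

Now the forecast. The forecaster reasoned that breaking a carbon-carbon single bond to a vinyl group without a catalyst would be costly. It thought the carboxyl carbon a poor place for a new carbon-carbon bond, because the hydroxyl group beside it should feed electron density into it. From these two points it expected a barrier above that of ordinary ring-shaped hydrogen transfers.

And the hydrogen? The forecaster argued that a proton should move easily between two oxygens. It reasoned that O2 would need the proton for C8 to accept the vinyl group. It also pictured an O5 left rich in charge that would push the vinyl group off C7. The forecaster therefore expected H5 to sit close to O2 at the transition state, and it expected only a long contact to O5 to remain.

What look would the transition state then have? The forecaster thought the products should lie above the reactants in energy. With the proton guessed to be mostly across as well, it expected a late transition state.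

The RGD1 data set reports no path followed from this saddle point at a DFT level; it assigned the saddle point to this reaction with a trained classifier. The saddle point and the energies are the set's: electronic energies at B3LYP-D3/TZVP in the gas phase, each side as the set optimised it, each molecule on its own. Ours, at B3LYP-D3(BJ)/def2-SVP on the set's geometries, are the bond orders (Wiberg, IAO basis) and the IAO charges.

Take the geometry of the ring, beginning with the two carbon-carbon distances. The optimised saddle point has C4-C8 measuring 1.74 Å at the transition state and C7-C4 measuring 1.84 Å. Where does the hydrogen sit between its two oxygens? On the side of the acid, the structure shows H5-O2 measuring 1.27 Å. For this distance, the forecast of 1.05 Å for H5-O2 is 0.22 Å shorter than the calculated value. On the side of the alcohol you find O5-H5 measuring 1.13 Å. The forecast of 1.50 Å for O5-H5 is 0.37 Å longer than the calculated value.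

The bond orders describe the same picture in another measure. Among the two forming bonds, the bond order of C4-C8 at the transition state, 0.67, is larger than that of H5-O2, 0.37. Among the two breaking bonds, the bond order of C7-C4 at the transition state, 0.58, is larger than that of O5-H5, 0.50. The two carbon-oxygen bonds of the ring come out as C7-O5 with a bond order of 1.25 at the transition state and C8-O2 with a bond order of 1.25.

How far has each bond come, as a share of its whole change? For the forming pair, C4-C8 stands at 69% of its change in bond order, and H5-O2 stands at 43% of its change in bond order. For the breaking pair, C7-C4 stands at 42% of its change in bond order, and O5-H5 stands at 42% of its change in bond order. Set the new carbon-carbon bond beside the old one: at the transition state, C4-C8 is further along than C7-C4. Over the whole ring, on average the four forming and breaking bonds stand at 49% of their change in bond order at the transition state. As to the look of the saddle point, the blind forecast that the transition state would be late does not hold: this is a central transition state.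

The energies come at the close. How do the two sides compare? The calculation gives an 8.8 kcal/mol reaction energy. For the way back there is a reverse barrier above the separate products that comes to 40.6 kcal/mol. How high is the forward climb? The computed answer is a barrier of 49.4 kcal/mol above the separate reactants. Against that figure, the blind forecast of 65.0 kcal/mol for the barrier lies 15.6 kcal/mol over the calculated value. A second calculation, at the more reliable ωB97M-V/def2-TZVP//B3LYP-D3(BJ)/def2-SVP and with each molecule at its lowest located minimum, gives this step a forward barrier of 61.7 kcal/mol.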